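Groups at the reacting atoms, read off the drawing: `C[N-:2][N+:1]#[C:5]C(F)(F)F.CCC[C:4]#[N:6]>>CCC[c:4]1[n:2](C)[n:1][c:5](C(F)(F)F)[n:6]1`. The step drawn here, read from left to right, is a 1,3-dipolar cycloaddition of a nitrile imine to a cyano group.

The left side holds two molecules. In the nitrile imine, N2 bears the formal minus charge and a methyl group, C5 bears a trifluoromethyl group, and N1 bears the formal plus charge. C5-N1 is drawn as a triple bond. The partner is butanenitrile: its cyano carbon, C4, carries the propyl chain, its cyano nitrogen, N6, carries no group, and N6-C4 is also drawn as a triple bond. The reacting ends are C5 and N2 on the nitrile imine, N6 and C4 on the cyano group.

The right side holds one molecule, a triazole: a five-membered ring of three nitrogens and two carbons, drawn with no formal charges. Two bonds are new there. C5-N6 joins the carbon with the trifluoromethyl group to the cyano nitrogen, and N2-C4 joins the nitrogen with the methyl group to the carbon with the propyl chain. No pair of atoms bonded on the left comes apart on the right. What is gone from the drawing is one bond of each triple: with the ring written in alternating bonds, C5-N1 and N6-C4 are double bonds. The two formal charges are gone as well.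

The two reaction energies told here are taken between the separate, relaxed molecules of the two sides, as the product side's energy less the reactant side's; the geometries, the harmonic frequencies and the energies all come from one level, B3LYP-D3(BJ)/def2-SVP in the gas phase; in this class two molecules become one; each species counts as an ideal gas at 1 atm, 298.15 K. This step's reaction energy: -85.8 kcal/mol in electronic energy, -67.8 kcal/mol in free energy; the correction is +18.0 kcal/mol. The entropy term alone comes to +14.3 kcal/mol: the product is one molecule where two moved and turned freely, and that motion is now vibration; the remaining +3.7 kcal/mol of the correction comes from zero-point energy and thermal enthalpy. For the 22,021 computed steps of whatever class in which two molecules become one, the largest with 28 non-hydrogen atoms, the median correction is +18.1 kcal/mol, four in five from +16.1 kcal/mol to +19.7 kcal/mol; for a similar step of a class not counted here: add 18.1 kcal/mol to its electronic reaction energy; margin 2.0 kcal/mol. That count is mostly of cycloadditions, though, and a whole class of any kind can lie outside its margin, often at about 15 kcal/mol. Within the class, over 63 counted steps, the correction has its median at +19.5 kcal/mol; +18.5 kcal/mol to +20.3 kcal/mol holds four of five; the step told here stands under that range. To estimate the reaction energy in free energy of a further step of this class, add 19.5 kcal/mol to its electronic reaction energy and allow 1.0 kcal/mol, as far as that range reaches from the median; what the margin covers is the correction's spread, not the error of a reaction energy. For this step the coarser estimate is -67.7 kcal/mol, the computed value -67.8 kcal/mol: 0.1 kcal/mol away, inside the coarser rule's margin of 2.0 kcal/mol. The class's rule, worked likewise: -85.8 kcal/mol plus 19.5 kcal/mol gives -66.3 kcal/mol, 1.5 kcal/mol from the computed -67.8 kcal/mol, outside the class's margin of 1.0 kcal/mol; here the coarser rule comes nearer.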